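Which ring of atoms holds the bonds that change in `N[CH:9]=[O:5].NNC[CH3:1]>>NNC[CH2:1][CH:9](N)[OH:5]`? At the saddle point the reacting atoms C1, H1, O5 and C9 form a ring of four atoms. The bonds that change in this step: a carbon-carbon bond forms, a hydrogen-oxygen bond forms, a carbon-hydrogen bond breaks and a carbon-oxygen double bond becomes a single bond; the members of its class, steps that start from two molecules, drawn from a public data set and recomputed here, share this pattern. Membership goes by the changing bonds and by which of them share an atom, not by what else the molecules bear; the largest member has 10 non-hydrogen atoms.

What are the two molecules? `N[CH:9]=[O:5]` is formamide: its single carbon, C9, carries a double bond to O5, an amino group and one hydrogen. `[CH3:1]CNN` is ethylhydrazine, a two-carbon chain with a hydrazine unit on one end. C1 is the carbon at the other end, a methyl carbon with three hydrogens, and H1 is one of these. Its one carbon neighbour is a methylene carbon bonded to the inner nitrogen of the hydrazine unit.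

Which bonds change between the named atoms? C9-C1 forms and joins the two molecules. C1-H1 breaks and O5-H1 forms in the same step. C9-O5 drops to a single bond.

What is new in the product? `NNC[CH2:1][CH:9](N)[OH:5]` has a chain of three carbons that ends at C9. C9 now bears O5 as a hydroxyl group, along with the amino group, its hydrogen and C1. C1 is now a methylene carbon with two hydrogens.

The two barriers are taken from the separated molecules; one level serves throughout, B3LYP-D3(BJ)/def2-SVP, for geometries and harmonic frequencies too; free energies are for ideal gases at 1 atm each, 298.15 K; in this class two molecules meet at the saddle point. From electronic to Gibbs free energy a barrier adds three changes: zero-point energy, thermal enthalpy, and entropy times minus the temperature. For this step the calculation gives 72.0 kcal/mol in electronic energy and 81.9 kcal/mol in free energy: its correction is +9.9 kcal/mol. +11.9 kcal/mol is the entropy term by itself: where two molecules moved and turned freely, one unit does so at the saddle point, and the rest has become vibration. Counted over 86 of the class's steps, the correction has a median of +9.3 kcal/mol; the middle four fifths reach from +7.4 kcal/mol to +10.7 kcal/mol; the step told here lies inside that range. Adding 9.3 kcal/mol to the electronic barrier of each of these steps gave the one in free energy to within 1.9 kcal/mol in at least four cases in five: the margin to keep. Applied here the rule yields 81.3 kcal/mol, the calculation 81.9 kcal/mol; that leaves 0.6 kcal/mol, which is inside the margin.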